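How high is the barrier, and how long are the two changing bonds at the transition state, for the rearrangement `[H]/N=[CH:9]\[O:3][C:1](C)=[C:2]=C>>[H]/N=[CH:9]\[C:2](=C)[C:1](C)=[O:3]`? The answer is wanted in one convention: what follows is electronic energy at B3LYP-D3/TZVP in the gas phase wherever nothing else is named, with each barrier counted from the reactant as the data set optimised it on its own. The energies are the RGD1 data set's own, at B3LYP-D3/TZVP; the set assigned the saddle point to this reaction with a trained classifier and reports no path followed from it at a DFT level; bond orders and charges are ours, at B3LYP-D3(BJ)/def2-SVP on the data set's geometries. The data set lists this step in the opposite direction: the side told here as the reactant is the one that it lists as the product, and the barrier told here is counted from the data set's own energies of the saddle point and of that side. Wanted are the barrier of the step as written and the C9-O3 and C2-C9 distances at the saddle point.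

The solution begins with the drawn structures. In the reactant, O3 joins two fragments. On one side it holds C9, the carbon of the imine group, which also bears a hydrogen. On the other side it holds C1, which carries a methyl group and is doubly bonded to C2, the middle carbon of an allene unit whose outer end is a methylene group. In the product, C9 sits on C2, the methylene group remains doubly bonded to C2, and C1 is the carbon of a methyl ketone with O3 as its oxygen. The imine group as a whole has changed its place of attachment from oxygen to carbon.

The list of changes can be read off directly. C9-O3 breaks. C2-C9 forms. C1-C2 drops to a single bond. C1-O3 rises to a double bond. The four atoms involved are C9, O3, C1 and C2, so the reacting atoms at the saddle point form a ring of four.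

What does such a ring look like in numbers? How far apart are C9 and O3, and how close are C9 and C2? The calculation gives lengths of 1.71 Å for C9-O3 and 1.99 Å for C2-C9 at the transition state.

How much bonding do these contacts carry? A convention is needed for that question: bond orders are Wiberg bond orders in the IAO basis and charges are IAO charges, at B3LYP-D3(BJ)/def2-SVP on the data set's geometries. The calculation gives a C9-O3 bond order of 0.55 at the transition state and a C2-C9 bond order of 0.43. As shares of each bond's change between the two sides, C9-O3 has made 48% of its change in bond order, and C2-C9 has made 41% of its change in bond order. What of the two bonds of the backbone that holds the migrating carbon? There the calculation gives a C1-C2 bond order of 1.38 and a C1-O3 bond order of 1.35. Where on the scale between the two sides does this picture stand? On that point, on average the two forming and breaking bonds stand at 44% of their change in bond order, and the saddle point is central.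

Does the migrating carbon carry charge in this arrangement? The calculation assigns a charge of 0.17 e on C9 at the transition state, a charge of -0.17 e on C2 and a charge of -0.36 e on O3.

What does the four-membered arrangement cost? The calculation gives a 41.8 kcal/mol barrier in electronic energy at B3LYP-D3/TZVP in the gas phase (above the reactant as the data set optimised it on its own).

How do the two sides compare in energy? The calculation gives a reaction energy in electronic energy at B3LYP-D3/TZVP in the gas phase (between the molecules of the two sides, each as the data set optimised it on its own) that comes to -27.4 kcal/mol. For the way back it gives a reverse barrier in electronic energy at B3LYP-D3/TZVP in the gas phase (above the product as the data set optimised it on its own) that comes to 69.2 kcal/mol.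

Answer: a barrier of 41.8 kcal/mol in electronic energy at B3LYP-D3/TZVP in the gas phase (above the reactant as the data set optimised it on its own); C9-O3 at 1.71 Å and C2-C9 at 1.99 Å at the transition state.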